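A: Start with the groups in `CS[C:8]1=[C:11](C)[C@H:5]2[C:10](=O)[O:4][C@@H:1]1[CH:2]=[CH:9]2`. C1 carries the ring oxygen O4 and stands next to C8, which bears the methylthio group. C5 carries the carbonyl carbon C10 and stands next to C11, which bears the methyl group. Three bridges join C1 and C5: O4 and C10 as the lactone, C2 and C9 as one alkene, C8 and C11 as the other.

B: And the step as drawn?

A: It is `CS[C:8]1=[C:11](C)[C@H:5]2[C:10](=O)[O:4][C@@H:1]1[CH:2]=[CH:9]2>>O=[C:10]=[O:4].CS[c:8]1[cH:1][cH:2][cH:9][cH:5][c:11]1C`. As drawn, from left to right, this step is a retro-Diels-Alder loss of carbon dioxide from the bicyclic adduct of a 2-pyrone and an alkyne.

B: Which bonds go?

A: C5-C10 and C1-O4 break. O4 and C10 leave as `O=C=O`. The six carbons C1, C2, C9, C5, C11 and C8 stay behind as the benzene ring of `CSc1ccccc1C`.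

B: What would one expect from these structures alone?

A: The forecaster reasoned that the gain of a benzene ring and a small stable molecule should pull the step strongly, so the transition state should lie early. It argued that stretching C1-O4 should put positive character on C1 with help from the sulfur lone pair, but it was probably mistaken about that help: the sulfur sits on C8, the middle carbon of the allyl unit, and cannot share the charge by resonance. Stretching C5-C10 would put negative character on C5 and positive character on the acyl carbon, and the forecaster judged that a far worse polarization. The forecaster expected C1-O4 to run ahead of C5-C10. It expected a single stage through one transition state with no intermediate. The forecaster reasoned that the loss of carbon dioxide should be accessible on moderate heating, and that the supposed sulfur assistance should ease the barrier.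

B: Now the path. On what terms do we read it?

A: On energies, unless something else is named, an energy here is an electronic energy at B3LYP-D3(BJ)/def2-SVP in the gas phase, and a barrier is counted from the minimum at the reactant end of the path. On bonds, bond orders are Wiberg bond orders in the IAO basis.

B: Where does the transition state lie?

A: The transition state lies at 35% of the stretch of the path in which the bonds change. The blind forecast that the transition state would be early holds: the two breaking bonds have made 39% of their change in bond order at the transition state, on average: by that measure (under 40% early, over 60% late) it is early; where it lies on the way, in per cent of the stretch, is another measure.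

B: Do C1-O4 and C5-C10 change together or one after the other?

A: The blind forecast that C1-O4 would change before C5-C10 along the path holds: along the path C1-O4 changes before C5-C10. In figures, C1-O4 is half changed at 35% of the stretch of the path in which the bonds change, and C5-C10 is half changed at 51% of that stretch.

B: And the shape of the profile?

A: The blind forecast that the path would run in one stage holds: the path has a single stage.

B: How high is the barrier?

A: The climb comes out as a barrier in electronic energy above the minimum at the reactant end of the path at ωB97M-V/def2-TZVP//B3LYP-D3(BJ)/def2-SVP in the gas phase that comes to 19.5 kcal/mol, beside a barrier in electronic energy above the minimum at the reactant end of the path at B3LYP-D3(BJ)/def2-SVP in the gas phase that comes to 14.7 kcal/mol. The blind forecast of 27.0 kcal/mol for the barrier in electronic energy above the minimum at the reactant end of the path at B3LYP-D3(BJ)/def2-SVP in the gas phase was 12.3 kcal/mol too high.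

B: What do C5-C10 and C1-O4 show further along?

A: 52% into the stretch of the path in which the bonds change, the electronic energy at B3LYP-D3(BJ)/def2-SVP in the gas phase stands at 10.2 kcal/mol above the minimum at the reactant end of the path; C5-C10 is 1.89 Å long (bond order 0.44), C1-O4 is 2.08 Å long (0.22).

B: And at the last stretch of those two bonds?

A: 95% into that stretch the energy stands at -22.0 kcal/mol; C5-C10 is 2.35 Å long (bond order 0.09), C1-O4 is 2.38 Å long (0.02). At 95% of that stretch the path is not yet at its end: the energy there lies 31.1 kcal/mol above the minimum at the product end of the path. The calculation gives a -53.1 kcal/mol reaction energy in electronic energy between the minima at the two ends of the path at B3LYP-D3(BJ)/def2-SVP in the gas phase.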